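Start with what each partner carries at its reacting atoms. In `CC1(C)CC(C)(C)[C:6]1=[S:2]` the carbon C6 is double-bonded to the sulfur S2 and sits in a four-membered ring. Both ring neighbours of C6 are carbons holding two methyl groups each, and the fourth ring atom is a methylene. In `[CH:7]#[N+:8][O-:1]` there is far less to see: C7 carries one hydrogen and is triple-bonded to N8, which bears the positive charge, while O1 bears the negative charge. The reaction as drawn is `[CH:7]#[N+:8][O-:1].CC1(C)CC(C)(C)[C:6]1=[S:2]>>CC1(C)CC(C)(C)[C:6]12[O:1][N:8]=[CH:7][S:2]2`. Two bonds form, C7-S2 and O1-C6, while S2-C6 drops to a single bond and C7-N8 drops to a double bond. The product holds a five-membered ring of C6, O1, N8, C7 and S2, and C6 is shared with the four-membered ring. As drawn, from left to right, this step is a 1,3-dipolar cycloaddition of a nitrile oxide to a thiocarbonyl group.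

How high is the barrier of this step? Is that one figure, or does the answer depend on the kind of energy a chemist chooses to quote? And where does the step end, measured against the starting pair?

One convention comes ahead of any figure: what follows is electronic energy at ωB97M-V/def2-TZVP on geometries from B3LYP-D3(BJ)/def2-SVP in the gas phase, with each barrier counted from the separated molecules, wherever nothing else is named. The calculation finds a barrier of 9.6 kcal/mol at ωB97M-V/def2-TZVP//B3LYP-D3(BJ)/def2-SVP in the gas phase, in electronic energy, above the separated molecules. That is the bare figure. Now take the same saddle point through the other kinds of energy, one at a time.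

With zero-point energy counted in, the step comes to a barrier of 10.8 kcal/mol at ωB97M-V/def2-TZVP//B3LYP-D3(BJ)/def2-SVP in the gas phase, in electronic energy with zero-point energy, above the separated molecules. Enthalpy is the next kind, and for it the calculation has a barrier of 10.0 kcal/mol at ωB97M-V/def2-TZVP//B3LYP-D3(BJ)/def2-SVP in the gas phase, in enthalpy, above the separated molecules. Free energy comes after that, and this saddle point stands at a barrier of 21.5 kcal/mol at ωB97M-V/def2-TZVP//B3LYP-D3(BJ)/def2-SVP in the gas phase, in free energy (harmonic, 1 atm), above the separated molecules.

The soft vibrations are the next thing to look at. The treatment of low modes after Grimme places each vibration's entropy between that of a harmonic oscillator and that of a free rotor, the softer the vibration the closer to the rotor, and it leaves zero-point energy and enthalpy harmonic. Treated this way, the step has a barrier of 21.9 kcal/mol at ωB97M-V/def2-TZVP//B3LYP-D3(BJ)/def2-SVP in the gas phase, in free energy (low modes after Grimme, 1 atm), above the separated molecules.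

The last setting is the standard state, the one a chemist who thinks in concentrations will care about. On that scale the calculation arrives at a barrier of 19.6 kcal/mol at ωB97M-V/def2-TZVP//B3LYP-D3(BJ)/def2-SVP in the gas phase, in free energy (harmonic, 1 M), above the separated molecules. The soft-vibration treatment on the same scale leaves a barrier of 20.0 kcal/mol at ωB97M-V/def2-TZVP//B3LYP-D3(BJ)/def2-SVP in the gas phase, in free energy (low modes after Grimme, 1 M), above the separated molecules.

That leaves the end of the path, with the product set against the starting pair. The step shows a reaction energy of -40.5 kcal/mol at ωB97M-V/def2-TZVP//B3LYP-D3(BJ)/def2-SVP in the gas phase, in electronic energy, between the minima at the two ends of the path. The step also shows a reaction energy of -32.1 kcal/mol at B3LYP-D3(BJ)/def2-SVP in the gas phase, in electronic energy, between the minima at the two ends of the path.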